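At the saddle point of this step, which of the four bonds drawn as forming or breaking have really moved? The drawing comes first: `COC[c:8]1nc[cH:5][n:9][n:3]1.Fc1ccc([C:2]#[CH:4])cc1>>COC[c:8]1nc[cH:5][c:2](-c2ccc(F)cc2)[cH:4]1.[N:9]#[N:3]`. In it, partner A is `COC[c:8]1nc[cH:5][n:9][n:3]1`, which bears N3, C5, C8 and N9, and partner B is `[CH:4]#[C:2]c1ccc(F)cc1`, which bears C2 and C4. The step drawn here, read from left to right, is a Diels-Alder reaction of a triazine or pyridazine with an alkyne in which dinitrogen leaves in the same kinetic step. From the saddle point the path followed at this level leads down to the aromatic ring and dinitrogen and passes the bicyclic adduct's geometry without stopping at a minimum.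

Before any number, the structures deserve a careful reading. Partner A is a six-membered ring with three nitrogens. Two bonds form, C8-C4 and C5-C2, and two break, C8-N3 and N9-C5. The methoxymethyl group sits on C8 and a hydrogen on C5; on partner B, the fluorophenyl group sits on C2 and a hydrogen on C4. The two ends of the reacting system are therefore unlike, and nothing in the drawing says what that does. Do the two new bonds grow at the same pace? Do the two old ones give way in equal measure? And which pairing of one partner's HOMO with the other's LUMO has the narrower gap? That last question can be settled straight away: the gap from the HOMO of partner A to the LUMO of partner B at B3LYP-D3(BJ)/def2-SVP, 5.4 eV, is larger than the gap from the HOMO of partner B to the LUMO of partner A at B3LYP-D3(BJ)/def2-SVP, 4.3 eV.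

Next comes the geometry, which has to be inspected directly. The optimised saddle point has a single imaginary frequency of 513i cm-1, and its structure shows C8-C4 at 2.04 Å and C5-C2 at 2.29 Å and C8-N3 at 1.40 Å and N9-C5 at 1.37 Å at the transition state. For comparison, the reactant end has a C8-N3 distance of 1.34 Å at the reactant end of the path and an N9-C5 distance of 1.33 Å, while the product end has a C8-C4 distance of 1.40 Å at the product end of the path and a C5-C2 distance of 1.41 Å.

How far has each bond come? Bond orders are Wiberg bond orders in the IAO basis and charges are IAO charges, at B3LYP-D3(BJ)/def2-SVP. For the forming pair, C8-C4 stands at 29% of its change in bond order at the transition state, and C5-C2 stands at 21% of its change in bond order. For the breaking pair, C8-N3 stands at 18% of its change in bond order, and N9-C5 stands at 14% of its change in bond order. Over all four, the four forming and breaking bonds have made 20% of their change in bond order on average, and this is an early transition state.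

Which atoms carry the motion across the saddle? In the computed mode, C8-C4 makes up 61% of the stretching of the four forming and breaking bonds in the imaginary mode, and C5-C2 makes up 36% of the stretching of the four forming and breaking bonds in the imaginary mode. What about the sequence along the path? Here along the path N9-C5 lags behind C8-C4, and along the path C5-C2 changes before C8-N3. The path runs in two stages through a single transition state, with no minimum between them.

Only now does the energy need asking about: how high is the pass, and where does the step end? For what comes next, the level is ωB97M-V/def2-TZVP//B3LYP-D3(BJ)/def2-SVP in the gas phase, the energies are given in free energy (harmonic, 1 atm) and a barrier is counted from the separated molecules, unless something else is named. The calculation gives a 34.7 kcal/mol barrier at ωB97M-V/def2-TZVP//B3LYP-D3(BJ)/def2-SVP in the gas phase, in free energy (harmonic, 1 atm), above the separated molecules. The step ends at a reaction energy of -98.7 kcal/mol at ωB97M-V/def2-TZVP//B3LYP-D3(BJ)/def2-SVP in the gas phase, in free energy (harmonic, 1 atm), between the separate, relaxed molecules of the two sides.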